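`CC[O:3][C:5]1(CC2CC2)[N:1]=[N:2]1`

C5 carries two groups outside its ring: an ethoxy group, bound through O3, and a cyclopropylmethyl group, bound through its methylene carbon. Its other two bonds run to N1 and N2, which are joined to each other by a double bond. The step as drawn: `CC[O:3][C:5]1(CC2CC2)[N:1]=[N:2]1>>CC[O:3][C:5]CC1CC1.[N:1]#[N:2]`. The step drawn here, read from left to right, is a loss of dinitrogen from a diazirine to a carbene.

The reactant, `CC[O:3][C:5]1(CC2CC2)[N:1]=[N:2]1`, holds two three-membered rings, the diazirine ring and the cyclopropane ring, with one methylene carbon between them. The product side has two molecules. One is the carbene `CC[O:3][C:5]CC1CC1`: C5 has gone from four neighbours to two, O3 and the methylene carbon, and it bears no hydrogen. The other is dinitrogen, `[N:1]#[N:2]`, made up of N1 and N2 and nothing else. Two bonds break, C5-N1 and C5-N2, and with them the diazirine ring is gone. No bond forms between atoms that were apart on the reactant side. N1-N2 is drawn double on the left and triple on the right. Neither side has a formal charge anywhere.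

Reaction energies are differences between the separate, relaxed molecules of the two sides; the comparison is of electronic energies in the gas phase; the two levels differ in how the energy is computed, not in the structures: the geometries are those of B3LYP-D3(BJ)/def2-SVP. This step's reaction energy reads 4.7 kcal/mol at B3LYP-D3(BJ)/def2-SVP and -1.5 kcal/mol at ωB97M-V/def2-TZVP; that is a shift of -6.2 kcal/mol; so the reaction energy changes sign with the level. In this class, with 106 steps counted, the shift has a median of -6.2 kcal/mol, eight of ten from -6.8 kcal/mol to -5.3 kcal/mol; among those counted, this step lies inside that span. For a further step of this class, take 6.2 kcal/mol off its reaction energy at B3LYP-D3(BJ)/def2-SVP to estimate the one at ωB97M-V/def2-TZVP, usually to within 0.9 kcal/mol, that span's farthest reach from its median; it is the shift's spread that the margin measures: how near either level comes to the true value is another matter. On this step 4.7 kcal/mol less 6.2 kcal/mol gives -1.5 kcal/mol, which is the value computed at ωB97M-V/def2-TZVP to the tenth; without the median shift the two values lie 6.2 kcal/mol apart.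

How often such an estimate holds was counted on some computed cases of the class; for further cases it may hold less often.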